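How far does the barrier of `[H]/[N:9]=[CH:2]/[C:6](C)(N)/[C:5](C)=N/C>>C/N=[C:5](\C)[NH:9]/[CH:2]=[C:6](/C)N` depend on the calculation behind it?

Let us begin with the bonds: N9-C5 has to be made and C5-C6 has to be broken, while C6-C2 rises to a double bond and N9-C2 drops to a single bond. A class means here the same pattern of bonds that form, break or change their order, between the same elements; its members are steps of two public data sets, computed anew.

Now the reactant, atom by atom. It is an open chain with two imine groups attached to one carbon, C6. In one imine group, C2 carries a hydrogen and is double-bonded to N9, and N9 carries a hydrogen of its own. In the other, C5 carries a methyl group and is double-bonded to an unlabelled nitrogen, which bears a methyl group as well. C6 joins C2 to C5 and also bears a methyl group and an amino group, and it carries no hydrogen. N9 and C5 are linked only through C2 and C6.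

In this step C5 leaves C6 and attaches to N9. At the saddle point, N9, C2, C6 and C5 form a ring of four atoms. The groups outside that set of atoms keep their places: the methyl group and the double bond to nitrogen remain on C5, the methyl and amino groups remain on C6, and each hydrogen remains on its atom.

The product is an open chain again. New in it are the N9-C5 bond, which puts N9 between C5 and C2, and the double bond between C2 and C6, which bears the amino group at its far end.

Counted from the minimum at the reactant end of the path: electronic energies, gas phase, geometries from B3LYP-D3(BJ)/def2-SVP throughout. The barrier of this step: 65.8 kcal/mol at M06-2X/def2-TZVP; 65.3 kcal/mol at ωB97M-V/def2-TZVP; the move, -0.5 kcal/mol. Its class, 282 steps computed alike, has a median of -0.1 kcal/mol for that change, with eight of ten from -0.8 kcal/mol to +1.0 kcal/mol: this step lies inside that span. Between M06-2X/def2-TZVP and ωB97M-V/def2-TZVP the class's median move is small, -0.1 kcal/mol: on a next step of this class computed alike it is the allowance that counts: 1.1 kcal/mol around the barrier at M06-2X/def2-TZVP with the median added, as in eight of ten or more of these steps. On this step itself 65.8 kcal/mol with the median added gives 65.7 kcal/mol, 0.4 kcal/mol from the 65.3 kcal/mol at ωB97M-V/def2-TZVP: within that allowance; with nothing added the two barriers lie 0.5 kcal/mol apart; this step is one of the 282 steps counted.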